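`C[C:1](C)=[S+:5][O-:2].CC/[CH:7]=[CH:6]/C=O>>CC[C@H:7]1[C:1](C)(C)[S:5][O:2][C@@H:6]1C=O`

`C[C:1](C)=[S+:5][O-:2].O=C/[CH:6]=[CH:7]/C(F)(F)F>>C[C:1]1(C)[S:5][O:2][C@H:6](C=O)[C@H:7]1C(F)(F)F`

The two reactions shown share their class: either one, taken from left to right as drawn, is a 1,3-dipolar cycloaddition of a sulfine (a thiocarbonyl oxide) to an alkene.

One group separates the two structures: C7 bears an ethyl group in the ethyl member and a trifluoromethyl group in the trifluoromethyl member. On the left-hand side of each reaction stand two molecules. One is the sulfine, in which C1 carries two methyl groups and is double-bonded to S5, with S5 positively charged and bonded to the negatively charged O2. The other is an open-chain alkene with the double bond C7-C6, C6 bearing a formyl group. On the right-hand side stands one neutral molecule, a five-membered ring of C1, S5, O2, C6 and C7. In both members two bonds form, C1-C7 and O2-C6, and these close the ring. C1-S5 drops to a single bond, and C7-C6 drops to a single bond. No link between two atoms is gone from the right-hand side. The changed group stands directly on C7, an atom whose bonds change, on the left-hand side as an alkene carbon and on the right-hand side as a ring carbon bonded to C1 and C6.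

What is compared throughout is the electronic reaction energy in the gas phase; the structures of reactants and products were optimised once, at B3LYP-D3(BJ)/def2-SVP, and both levels use them; either member's reaction energy is a difference between the separate, relaxed molecules of the two sides: right-hand side less left-hand side; lower means further towards the negative; at 1.0 kcal/mol or less apart, two reaction energies are too close to call.

For the reaction energy at B3LYP-D3(BJ)/def2-SVP the calculation returns -32.5 kcal/mol for the ethyl member and -38.7 kcal/mol for the trifluoromethyl member; the difference comes to 6.2 kcal/mol, and the lower value belongs to the trifluoromethyl member.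

At B3LYP-D3(BJ)/def2-TZVP, -14.6 kcal/mol is computed as the reaction energy of the ethyl member, -18.8 kcal/mol as that of the trifluoromethyl member, so that the trifluoromethyl member lies 4.2 kcal/mol lower.

The difference, the trifluoromethyl member's reaction energy less the ethyl member's, is what a formal exchange would cost or give: the trifluoromethyl member's reaction forwards together with the ethyl member's backwards.

The shifts from B3LYP-D3(BJ)/def2-SVP to B3LYP-D3(BJ)/def2-TZVP are +17.9 kcal/mol (the ethyl member) and +19.9 kcal/mol (the trifluoromethyl member); the difference between the two changes by 2.0 kcal/mol, from -6.2 kcal/mol to -4.2 kcal/mol.

In this class, where 495 pairs of 378 reactions are counted, a pair's difference changes by a median of 0.6 kcal/mol, against 18.3 kcal/mol for a reaction energy alone, both as sizes; in eight pairs out of ten the change is 1.5 kcal/mol or less; a lower member is named at B3LYP-D3(BJ)/def2-SVP in 384 pairs; at B3LYP-D3(BJ)/def2-TZVP that member stays lower in 339, gives way in 2, and the call is too close in 43; this pair was itself counted for the class.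

For one more pair from the class, take the difference at B3LYP-D3(BJ)/def2-TZVP to be its value at B3LYP-D3(BJ)/def2-SVP: within 1.5 kcal/mol of that value eight times out of ten; the ranking is kept in 339 of 384 ranked pairs; single reaction energies are shifted at least twice as much, 18.3 kcal/mol against 0.6 kcal/mol in the median; what is measured is the change of level, not the error of either level.

Carried over unchanged, this pair's difference would be off by 2.0 kcal/mol, outside the 1.5 kcal/mol allowed; and the trifluoromethyl member keeps the lower reaction energy from B3LYP-D3(BJ)/def2-SVP to B3LYP-D3(BJ)/def2-TZVP.

How often such an estimate holds was counted on some computed cases of the class; for further cases it may hold less often.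

On the same geometries the more reliable ωB97M-V/def2-TZVP gives reaction energies of -26.4 kcal/mol for the ethyl member and -31.4 kcal/mol for the trifluoromethyl member.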